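`C/[N:4]=[C:3](\c1ccc(-c2cccc(F)c2)cc1)[N:9]=[N+:1]=[N-:6]`

N4 bears a methyl group and is joined by a double bond to C3. C3 also carries an aryl ring with a second, fluorinated ring at its far end. The third substituent on C3 is N9, the inner nitrogen of an azide chain that runs through N1 to the terminal N6. The step as drawn is `C/[N:4]=[C:3](\c1ccc(-c2cccc(F)c2)cc1)[N:9]=[N+:1]=[N-:6]>>C[n:4]1[c:3](-c2ccc(-c3cccc(F)c3)cc2)[n:9][n:1][n:6]1`. The step drawn here, read from left to right, is an azide-tetrazole ring closure. The new bond is N4-N6, and no bond breaks. The product `Cn1nnnc1-c1ccc(-c2cccc(F)c2)cc1` carries a five-membered ring.

From the structures one would expect the lone pair of N4 to swing onto N6. The methyl group on N4 should raise the nucleophilicity of that nitrogen and lower the barrier somewhat. The forecaster judged that the biaryl substituent could delocalise charge at the transition state, and that the distant fluorine would perturb the electronics only weakly. The forecaster assumed an early transition state and a smooth shift of charge within the azide. A new sigma bond should be made at the price of pi reorganisation alone. The forecaster reasoned that the new aromatic ring would add stabilisation. The forecaster expected some cost from closing the ring and from losing the linear azide. The forecaster concluded that the closure would be clearly downhill.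

Unless something else is named, an energy here is an electronic energy at ωB97M-V/def2-TZVP on geometries from B3LYP-D3(BJ)/def2-SVP in the gas phase, and a barrier is counted from the reactant at its lowest located minimum. The calculation gives the closure a barrier in electronic energy above the reactant at its lowest located minimum at ωB97M-V/def2-TZVP//B3LYP-D3(BJ)/def2-SVP in the gas phase that comes to 13.9 kcal/mol. The blind forecast of 20.0 kcal/mol for the barrier in electronic energy above the reactant at its lowest located minimum at ωB97M-V/def2-TZVP//B3LYP-D3(BJ)/def2-SVP in the gas phase came out 6.1 kcal/mol too high.

One step on from the bare energy stands a barrier in electronic energy with zero-point energy above the reactant at its lowest located minimum at ωB97M-V/def2-TZVP//B3LYP-D3(BJ)/def2-SVP in the gas phase that comes to 13.5 kcal/mol. The closure carries a barrier in enthalpy above the reactant at its lowest located minimum at ωB97M-V/def2-TZVP//B3LYP-D3(BJ)/def2-SVP in the gas phase that comes to 13.0 kcal/mol. The free energy of activation is the difference in Gibbs free energy between the saddle point and the reactant, the quantity that enters the rate. The closure then has a barrier in free energy (harmonic, 1 atm) above the reactant at its lowest located minimum at ωB97M-V/def2-TZVP//B3LYP-D3(BJ)/def2-SVP in the gas phase that comes to 14.2 kcal/mol. The low modes enter through a barrier in free energy (low modes after Grimme, 1 atm) above the reactant at its lowest located minimum at ωB97M-V/def2-TZVP//B3LYP-D3(BJ)/def2-SVP in the gas phase that comes to 14.0 kcal/mol. For the standard state, the step shows a barrier in free energy (harmonic, 1 M) above the reactant at its lowest located minimum at ωB97M-V/def2-TZVP//B3LYP-D3(BJ)/def2-SVP in the gas phase that comes to 14.2 kcal/mol, beside a barrier in free energy (low modes after Grimme, 1 M) above the reactant at its lowest located minimum at ωB97M-V/def2-TZVP//B3LYP-D3(BJ)/def2-SVP in the gas phase that comes to 14.0 kcal/mol.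

The count can also start elsewhere: the minimum at the reactant end of the path gives a barrier in electronic energy above the minimum at the reactant end of the path at ωB97M-V/def2-TZVP//B3LYP-D3(BJ)/def2-SVP in the gas phase that comes to 13.8 kcal/mol.

The path ends at the ring-closed product. The closure has a reaction energy of -23.5 kcal/mol in electronic energy between the minima at the two ends of the path at ωB97M-V/def2-TZVP//B3LYP-D3(BJ)/def2-SVP in the gas phase. The molecules give a reaction energy of -23.4 kcal/mol in electronic energy between the separate, relaxed molecules of the two sides at ωB97M-V/def2-TZVP//B3LYP-D3(BJ)/def2-SVP in the gas phase. The step shows a reaction energy of -18.1 kcal/mol in electronic energy between the minima at the two ends of the path at B3LYP-D3(BJ)/def2-SVP in the gas phase. The blind forecast of -15.0 kcal/mol for the reaction energy in electronic energy between the separate, relaxed molecules of the two sides at ωB97M-V/def2-TZVP//B3LYP-D3(BJ)/def2-SVP in the gas phase came out 8.4 kcal/mol too high.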